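Here is today's case, with the reacting atoms labelled: `O(C)C(OC)[C@@H]1[C@H](OC(C)(C)O1)Cc1nc2cc([N+](=O)[O-])ccc2[n:1]c1.[Br:2][CH2:4]C=C>>C(c1nc2c(ccc([N+](=O)[O-])c2)[n+:1](c1)[CH2:4]C=C)[C@H]1OC(C)(C)O[C@@H]1C(OC)OC.[Br-:2]`. What comes to mind on seeing it? The forecaster reasoned that two neutral molecules would give a cationic ring and a bromide anion. It reasoned that only the attraction within the pair and the polarisability of the large substrate would ease that separation of charge. The forecaster expected this to raise the barrier.

And the nitrogen? The forecaster judged N1 a poor nucleophile. It reasoned that the partner ring nitrogen and the nitro group on the fused benzene ring would weaken the donor ability of its lone pair.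

What about the carbon? The forecaster expected the vinyl group next to C4 to help through overlap with its pi system. The forecaster thought that a simple pyridine and a small alkyl bromide would make a fair reference for the barrier. It reasoned that the weakened nucleophile would add to that reference and that the allyl help would remove some of it. You would arrive at one guessed value for the barrier from those two corrections.

What would you picture for the geometry? The forecaster reasoned that a weak nucleophile and the developing charge would both push the transition state late in bond breaking. It expected C4-Br2 to be stretched and N1-C4 to be formed only in part, and it guessed a length for each.

Now you turn to the calculation. What happens here is an SN2 attack on an alkyl halide by the ring nitrogen of a pyridine-type heteroarene. OrbMol v2 (a neural network potential) produced both energies and geometries. One convention for what comes next: the measure is gas-phase electronic energy, from the separate molecules, except where stated.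

How high is the climb? The computation finds a barrier of 31.6 kcal/mol. The blind guess of 23.0 kcal/mol for the barrier turned out 8.6 kcal/mol too low. The path started from a single starting conformer.

Now the bonds, with one word on terms: charges and Wiberg bond orders were taken from GFN2-xTB. How far have the two bonds changed at the transition state? There you find N1-C4 with a bond order of 0.50 at the transition state and C4-Br2 with a bond order of 0.30.

And the lengths? Take the bond to bromine. You see C4-Br2 at 1.96 Å at the path's start and C4-Br2 at 2.60 Å at the saddle point. The guess of 2.50 Å for C4-Br2 turned out 0.10 Å too short.

What about the new bond to nitrogen? Here you see N1-C4 at 1.48 Å at the path's end and N1-C4 at 1.87 Å at the saddle. The forecast of 2.00 Å for N1-C4 ended up 0.13 Å too long. The potential was trained to match ωB97M-V with def2-TZVPD.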